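Notes to self on what "the barrier" means for this cycloaddition. Start with the drawing. The diene `[CH2:3]=[CH:2][C:6](=[CH2:9])Br` runs C3, C2, C6, C9, and the bromine sits on the inner carbon C6; both ends, C3 and C9, are plain methylene carbons. The alkene partner `CO/[CH:1]=[CH:7]/C=O` has a methoxy group on C1 and an aldehyde group on C7. In the product `CO[C@@H:1]1[CH2:3][CH:2]=[C:6](Br)[CH2:9][C@H:7]1C=O` C3-C1 forms and C9-C7 forms, C2-C6 rises to a double bond, and C3-C2, C6-C9 and C1-C7 each drop to a single bond. The reacting atoms make a ring of six at the transition state, endo, with the diene s-cis.

Before any number, the blind reasoning. The forecaster reasoned that the methoxy group pushes density back into an alkene that the aldehyde pulls on, which should blunt the alkene's appetite for the diene. It thought the bromine would perturb the diene only mildly. The forecaster judged this orientation of the two partners to be the poorer of the two possible ones. A climb above that of a plain diene with an unsubstituted enal was therefore expected. For the reaction energy the forecaster argued that trading two pi bonds for two sigma bonds should release a lot of energy, and it expected the lost conjugation of the alkene partner to trim that gain.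

Convention for what comes next: energies are given in electronic energy at ωB97M-V/def2-TZVP//B3LYP-D3(BJ)/def2-SVP in the gas phase, unless something else is named, and a barrier is counted from the separated molecules. The saddle point comes out with a barrier of 23.3 kcal/mol in electronic energy above the separated molecules at ωB97M-V/def2-TZVP//B3LYP-D3(BJ)/def2-SVP in the gas phase. On that climb, the blind forecast of 21.0 kcal/mol for the barrier in electronic energy above the separated molecules at ωB97M-V/def2-TZVP//B3LYP-D3(BJ)/def2-SVP in the gas phase came out 2.3 kcal/mol too low. The blind forecast of -37.0 kcal/mol for the reaction energy in electronic energy between the separate, relaxed molecules of the two sides at ωB97M-V/def2-TZVP//B3LYP-D3(BJ)/def2-SVP in the gas phase came out 2.3 kcal/mol too high.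

Now the same saddle point in other kinds of energy. With the vibrations' ground level included, going from electronic energy to electronic energy with zero-point energy at B3LYP-D3(BJ)/def2-SVP in the gas phase raises the barrier, counted from the separated molecules, by 1.2 kcal/mol. The next kind over: going from electronic energy to enthalpy at B3LYP-D3(BJ)/def2-SVP in the gas phase moves the barrier, counted from the separated molecules, by 0.5 kcal/mol, which counts as about the same. The free energy of activation is the gap in free energy between the transition state and the starting molecules, and it is the quantity that enters a rate expression. For this step, going from electronic energy to free energy (harmonic, 1 atm) at B3LYP-D3(BJ)/def2-SVP in the gas phase raises the barrier, counted from the separated molecules, by 14.4 kcal/mol. Changing only the standard state, the calculation has a barrier of 35.9 kcal/mol in free energy (harmonic, 1 M) above the separated molecules at ωB97M-V/def2-TZVP//B3LYP-D3(BJ)/def2-SVP in the gas phase. Treating the low modes differently leaves a barrier of 38.4 kcal/mol in free energy (low modes after Grimme, 1 atm) above the separated molecules at ωB97M-V/def2-TZVP//B3LYP-D3(BJ)/def2-SVP in the gas phase.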